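Six atoms form the ring in which the bonds change, and the reaction as drawn names them: `Br[C:9]([CH:1]=[CH2:8])=[CH2:3].CC(C)CC[CH:6]=[O:7]>>CC(C)CC[C@@H:6]1[CH2:3][C:9](Br)=[CH:1][CH2:8][O:7]1`. Start at C3 and walk round: C3, C9, C1 and C8 belong to the diene, with the bromine on C9, and C6 and O7 belong to the carbonyl group at the end of the branched chain. As drawn, from left to right, this step is a hetero-Diels-Alder reaction of a diene with a heterodienophile.

What has to be known about the bonds? That much the drawing settles. Two new bonds close the ring, C3-C6 and C8-O7. C9-C1 rises to a double bond. C3-C9 drops to a single bond, C1-C8 drops to a single bond, and C6-O7 drops to a single bond. The saddle point on this path is endo.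

The drawing leaves the height open. How far above the start does that saddle point lie, and what exactly is being quoted when somebody says "the barrier"? One saddle point can carry several numbers, all correct, so a sceptic asks for the terms of each one. What follows is electronic energy at ωB97M-V/def2-TZVP on geometries from B3LYP-D3(BJ)/def2-SVP in the gas phase, with each barrier counted from the separated molecules, wherever nothing else is named. On those terms the calculation finds a barrier of 25.3 kcal/mol in electronic energy above the separated molecules at ωB97M-V/def2-TZVP//B3LYP-D3(BJ)/def2-SVP in the gas phase.

How much of that number belongs to the method used for the energy? To test this, keep the structures and change only the method. Side by side, one set of structures, the saddle point and the minima on both sides as optimised at B3LYP-D3(BJ)/def2-SVP, gives a barrier in electronic energy above the separated molecules in the gas phase of 20.1 kcal/mol at B3LYP-D3(BJ)/def2-SVP, 22.2 kcal/mol at M06-2X/6-31G(d), 20.4 kcal/mol at PBE0-D3(BJ)/def2-TZVP, 23.6 kcal/mol at ωB97X-D/def2-SVP and 25.3 kcal/mol at ωB97M-V/def2-TZVP.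

Each value then needs its own comparison with the level that produced the geometries. Take the three remaining levels one at a time. For the first, from B3LYP-D3(BJ)/def2-SVP to M06-2X/6-31G(d)//B3LYP-D3(BJ)/def2-SVP the barrier, counted from the separated molecules, rises by 2.1 kcal/mol; both barriers are in electronic energy in the gas phase. For the second, from B3LYP-D3(BJ)/def2-SVP to PBE0-D3(BJ)/def2-TZVP//B3LYP-D3(BJ)/def2-SVP the barrier, counted from the separated molecules, moves by 0.3 kcal/mol: the two values count as about the same; both barriers are in electronic energy in the gas phase. For the third, from B3LYP-D3(BJ)/def2-SVP to ωB97X-D/def2-SVP//B3LYP-D3(BJ)/def2-SVP the barrier, counted from the separated molecules, rises by 3.5 kcal/mol; both barriers are in electronic energy in the gas phase.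

One question remains: where does the step lead? The product `CC(C)CC[C@@H:6]1[CH2:3][C:9](Br)=[CH:1][CH2:8][O:7]1` holds one ring of six atoms and keeps its bromine on C9. The path shows a reaction energy of -22.4 kcal/mol in electronic energy between the minima at the two ends of the path at B3LYP-D3(BJ)/def2-SVP in the gas phase. The step has a reaction energy of -24.2 kcal/mol in electronic energy between the minima at the two ends of the path at ωB97M-V/def2-TZVP//B3LYP-D3(BJ)/def2-SVP in the gas phase.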